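`O=[C:8](O)[NH:2][NH:9][NH2:6]`

Start with the ring of atoms in which the bonds change: C8, N2, N9 and N6, four atoms that make up the ring of reacting atoms at the saddle point. You can trace it in the reactant `O=[C:8](O)[NH:2][NH:9][NH2:6]`. The carboxyl carbon C8 carries N2, then comes N9, and the chain ends in the amino nitrogen N6. The whole step is `O=[C:8](O)[NH:2][NH:9][NH2:6]>>O=[C:8](O)[NH2:6].[H]/[N:2]=[N:9]\[H]`.

What has to happen? Read it off the two sides. C8-N6 forms, so the terminal nitrogen takes over the carboxyl carbon. N2-C8 breaks. N9-N6 breaks as well. That leaves N2 and N9 on their own, each with one hydrogen, and N9-N2 rises to a double bond. The products are `NC(=O)O` and `[H]/N=N\[H]`. In short, the carboxyl group moves from one end of the chain of three nitrogens to the other, and the two nitrogens in between leave as a molecule of their own.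

Where do the structures come from? The saddle point and the minima on both sides were optimised at B3LYP-D3(BJ)/def2-SVP; every other level named below is a single point on those same structures. Before any energy, fix the convention: energies are given in electronic energy at B3LYP-D3(BJ)/def2-SVP in the gas phase, unless something else is named, and a barrier is counted from the minimum at the reactant end of the path.

Now the questions. How high is the barrier of this step? What does the dispersion term contribute to it? And how does the number differ when you go from the level of the geometries to each of the others?

Take the dispersion term to begin with: at B3LYP-D3(BJ)/def2-SVP, in electronic energy, the D3(BJ) dispersion term moves the barrier, counted from the minimum at the reactant end of the path, by 0.6 kcal/mol, which counts as about the same.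

Now turn to the two levels with the other basis set. For one of them, set against B3LYP-D3(BJ)/def2-SVP, M06-2X/def2-TZVP//B3LYP-D3(BJ)/def2-SVP raises the barrier, counted from the minimum at the reactant end of the path, by 3.2 kcal/mol, both in electronic energy in the gas phase. For the other, set against B3LYP-D3(BJ)/def2-SVP, ωB97M-V/def2-TZVP//B3LYP-D3(BJ)/def2-SVP raises the barrier, counted from the minimum at the reactant end of the path, by 1.3 kcal/mol, both in electronic energy in the gas phase.

With the shifts in hand, you can look at the barriers themselves. In the calculation, the barrier in electronic energy above the minimum at the reactant end of the path in the gas phase, always with the saddle point and the minima on both sides as optimised at B3LYP-D3(BJ)/def2-SVP, comes to 67.8 kcal/mol at B3LYP-D3(BJ)/def2-SVP, 68.4 kcal/mol at B3LYP/def2-SVP, 71.0 kcal/mol at M06-2X/def2-TZVP and 69.1 kcal/mol at ωB97M-V/def2-TZVP.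

And what of the two ends of the path? One molecule has become two, with one bond made and two given up, and you will want the energy balance at each level as well. The level of the geometries itself yields a reaction energy of 1.8 kcal/mol in electronic energy between the minima at the two ends of the path at B3LYP-D3(BJ)/def2-SVP in the gas phase. Leaving the dispersion term out, you find a reaction energy of 0.9 kcal/mol in electronic energy between the minima at the two ends of the path at B3LYP/def2-SVP//B3LYP-D3(BJ)/def2-SVP in the gas phase. The single points of the next level come to a reaction energy of 1.1 kcal/mol in electronic energy between the minima at the two ends of the path at M06-2X/def2-TZVP//B3LYP-D3(BJ)/def2-SVP in the gas phase. The remaining level has a reaction energy of 0.1 kcal/mol in electronic energy between the minima at the two ends of the path at ωB97M-V/def2-TZVP//B3LYP-D3(BJ)/def2-SVP in the gas phase.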